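Question: follow the ring opening of `C[N+:1]1(C)[CH-:5][C@@H:9]1C(O)O` to `C[N:1](C)/[CH:5]=[CH:9]/C(O)O` along its path, and say where the transition state lies and how high the barrier is.

At the reactant end of the path stands a ring of three atoms: N1, C5 and C9. N1 bears two methyl groups and a formal positive charge. C5 bears one hydrogen and a formal negative charge. C9 bears one hydrogen and the carbon that holds the two hydroxyl groups. All three ring bonds are drawn single.

In the product there is no ring. N1 keeps its two methyl groups and its link to C5, and both formal charges are gone. The bond N1-C9 breaks. The bond C5-C9 rises to a double bond. The reacting atoms are the three ring atoms themselves, so the transition state keeps the shape of a ring of three atoms.

Three things are open. How far has N1-C9 stretched where the energy is near its top? Where in the stretch of bond change does the transition state lie? How high is the barrier?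

Two conventions come before the numbers. For the bonding, by bond order is meant the Wiberg bond order in the IAO basis, by charge the IAO charge. For the energies, barriers are counted from the minimum at the reactant end of the path; unless something else is named they are given in electronic energy, in the gas phase, at B3LYP-D3(BJ)/def2-SVP.

The atom pair to look at throughout is N1 and C9, the one link of the ring that has to go. What are its length and its bond order on the way up, and what has the molecule paid by then? The calculation gives that at 51% of the stretch of the path in which the bonds change the electronic energy at B3LYP-D3(BJ)/def2-SVP in the gas phase is 19.6 kcal/mol above the minimum at the reactant end of the path, with N1-C9 at 1.84 Å (bond order 0.59).

Where is the top of the path? According to the calculation, the transition state lies at 57% of the stretch of the path in which the bonds change. On the position of that point, judged by how far the bond changes have come, the transition state is central.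

A further question concerns the bond itself: at which place of the stretch does it cross the middle of its own change? The calculation finds that N1-C9 reaches half of its change at 60% of the stretch of the path in which the bonds change.

Does an intermediate or a second phase appear between ring and open chain? By the calculation, the path runs in one stage.

Now the product side of the top. The same pair of atoms is the thing to watch, with the separation of N1 and C9 and what remains of their bond order. There the calculation gives that at 74% of the stretch of the path in which the bonds change the electronic energy at B3LYP-D3(BJ)/def2-SVP in the gas phase is 17.1 kcal/mol above the minimum at the reactant end of the path, with N1-C9 at 1.97 Å (bond order 0.36).

What remains is the height of the top, counted as laid down above. For the path itself the calculation gives a barrier of 19.9 kcal/mol in electronic energy above the minimum at the reactant end of the path at B3LYP-D3(BJ)/def2-SVP in the gas phase. On the same geometries, the second method yields a barrier of 24.0 kcal/mol in electronic energy above the minimum at the reactant end of the path at ωB97M-V/def2-TZVP//B3LYP-D3(BJ)/def2-SVP in the gas phase.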